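`N[CH:9]([CH:7]=O)[C:3](=O)[OH:2]`

Note to self, start with what hangs on C9: an amino group, a formyl group through C7, a carboxylic acid group through C3, and one hydrogen. Drawn out, the step is `N[CH:9]([CH:7]=O)[C:3](=O)[OH:2]>>N[CH:9]=[C:3]=O.O=[CH:7][OH:2]`. The steps of one class all share one pattern of changing bonds between the same elements; in this step a carbon-oxygen bond forms, a carbon-carbon bond breaks, a carbon-oxygen bond breaks and a carbon-carbon single bond becomes a double bond; the members are steps that start from one molecule, taken from two public data sets and computed anew. For the class it counts which bonds change and which of them share an atom, nothing else in the molecule; no member has more than 10 non-hydrogen atoms. The reactant `N[CH:9]([CH:7]=O)[C:3](=O)[OH:2]` is an amino acid with an aldehyde on its alpha carbon, and it is the one molecule going in. C9 is the hub here, a saturated carbon joined to nitrogen and to both carbonyl carbons. C7 is the aldehyde carbon, with its own hydrogen and a double bond to oxygen. C3 is the acid carbon, with a double bond to its carbonyl oxygen and a single bond to the hydroxyl oxygen O2. C3-O2 breaks and C7-O2 forms. In the same step C9-C7 breaks and C9-C3 rises to a double bond. At the saddle point C9, C3, O2 and C7 make a ring of four atoms. Two molecules come out. One is the aminoketene `N[CH:9]=[C:3]=O`, where C3 now bears just its oxygen and C9 bears the amino group and its hydrogen. The other is formic acid `O=[CH:7][OH:2]`, where C7 now bears the hydroxyl oxygen O2. On geometries from B3LYP-D3(BJ)/def2-SVP throughout: electronic energies in the gas phase, with barriers from the minimum at the reactant end of the path. Between M06-2X/def2-TZVP and ωB97M-V/def2-TZVP this step's barrier moves by -0.1 kcal/mol: from 67.7 kcal/mol to 67.6 kcal/mol. Over 343 steps of the class, computed alike, that change has a median of -2.2 kcal/mol; its middle eight tenths run from -3.1 kcal/mol to -0.5 kcal/mol: this step lies over the upper end of that span. A next step of this class computed alike: its barrier at M06-2X/def2-TZVP plus the class's median, give or take 1.7 kcal/mol, is what to expect at ωB97M-V/def2-TZVP: it held in eight of ten or more of these steps. Left as it stands, this step's 67.7 kcal/mol at M06-2X/def2-TZVP lies 0.1 kcal/mol from its barrier at ωB97M-V/def2-TZVP; with the median added the sum reads 65.5 kcal/mol and misses by 2.1 kcal/mol: outside the allowance; here the barrier at M06-2X/def2-TZVP taken as it is lies nearer than the sum. This step belongs to the 343 steps counted.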